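How high is the barrier for `[CH:5]#[N+:7][CH2-:3].C1CC1[CH:8]=[CH2:2]>>C1CC1[C@@H:8]1[CH2:3][N:7]=[CH:5][CH2:2]1`, and where along the path does its transition state lie?

Good question, and the structures come before any number. Two new bonds have to be made: C5-C2 and C3-C8. No bond breaks outright in the drawing, while C2-C8 drops to a single bond.

Now read the partners one at a time. In `[CH:5]#[N+:7][CH2-:3]` the chain runs C5, N7, C3. C5 carries one hydrogen and a triple bond to N7, N7 has the positive formal charge, and C3 is a methylene end with the negative formal charge. In `C1CC1[CH:8]=[CH2:2]` C8 carries one hydrogen and the cyclopropyl group, and it is double-bonded to C2, the methylene end of the alkene.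

The two ends of the chain, C5 and C3, bind the two alkene carbons: C5 goes to C2, and C3 goes to C8. In `C1CC1[C@@H:8]1[CH2:3][N:7]=[CH:5][CH2:2]1` N7 is double-bonded to C5 and singly bonded to C3, and C8 still carries the cyclopropyl group. Walk round the new ring in the drawing: C8, C3, N7, C5, C2, and back to C8. The product has a five-membered ring beside the three-membered one. Every bond to hydrogen stays as drawn on both sides.

The step drawn here, read from left to right, is a 1,3-dipolar cycloaddition of a nitrile ylide to an alkene.

For all that comes now, energies are given in electronic energy at B3LYP-D3(BJ)/def2-SVP in the gas phase and a barrier is counted from the complex of the two partners, unless something else is named. Also, the bond orders are of Wiberg's kind, in the IAO basis. The path runs in one stage.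

Keep your eye on two pairs of atoms, C5 with C2 and C3 with C8. In the calculation, once 4% of the stretch of the path in which the bonds change lies behind, the electronic energy at B3LYP-D3(BJ)/def2-SVP in the gas phase has come to 6.0 kcal/mol above the complex of the two partners; C5-C2 measures 2.76 Å (bond order 0.07), C3-C8 measures 2.82 Å (0.05).

Where does the transition state lie? The transition state is reached at 36% of the stretch of the path in which the bonds change.

How far have the bond changes come at that point? Judged by how far the bond changes have come at the transition state, 26% on average (under 40% early, over 60% late), the transition state is early; the per cent of the stretch says where it lies on the way, which is another measure.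

And how high does the path stand there? The calculation finds a barrier that comes to 11.1 kcal/mol above the complex of the two partners, in electronic energy at B3LYP-D3(BJ)/def2-SVP in the gas phase. Beside it stands a barrier that comes to 12.8 kcal/mol above the complex of the two partners, in electronic energy at ωB97M-V/def2-TZVP//B3LYP-D3(BJ)/def2-SVP in the gas phase.

Return now to C5 and C2, and to C3 and C8. On the computed path, once 50% of the stretch of the path in which the bonds change lies behind, the electronic energy at B3LYP-D3(BJ)/def2-SVP in the gas phase has come to 8.0 kcal/mol above the complex of the two partners; C5-C2 measures 2.23 Å (bond order 0.46), C3-C8 measures 2.32 Å (0.44). The path goes on beyond the point at 50% of that stretch: the energy there is still 72.4 kcal/mol above the minimum at the product end of the path. For the step as drawn, the calculation gives a reaction energy of -64.4 kcal/mol between the minima at the two ends of the path, in electronic energy at B3LYP-D3(BJ)/def2-SVP in the gas phase. On the same geometries the more reliable ωB97M-V/def2-TZVP gives this step a reaction energy of -71.7 kcal/mol.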